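Five atoms make up the ring in which everything happens, and it is worth checking them one by one. In `C[c:7]1[n:1][o:5][c:2](=O)[nH:8]1` the ring runs from C7 to N1, from N1 to O5, from O5 to C2, from C2 to N8, and from N8 back to C7. C7 bears a methyl group, C2 bears an oxygen atom outside the ring, and N8 carries a hydrogen. The products are `C[C-:7]=[N+:1]=[O:5]` and `O=[C:2]=[NH:8]`. One fragment keeps C7, N1 and O5; the other keeps C2 and N8 with the outer oxygen. So the ring has to open in two places. N8-C7 breaks. C2-O5 breaks. The other three ring bonds stay in place in the drawings, each inside one of the two fragments.

What has to be known before anything is claimed about this fragmentation? How long are the two breaking bonds at a given point of the path, and what does that point cost in energy? Where on the path does the transition state lie? How high is it? And do the two bonds stand at the same point of their change when the top is reached?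

Two conventions come ahead of any number. On bonding, bond orders are Wiberg bond orders in the IAO basis. On energy, what follows is electronic energy at B3LYP-D3(BJ)/def2-SVP in the gas phase wherever nothing else is named, with each barrier counted from the minimum at the reactant end of the path.

Now the path, from the reactant end. The things to look at are the two ring bonds that must go, and the energy beside them. The calculation gives a point on the way up: at 27% of the stretch of the path in which the bonds change the electronic energy at B3LYP-D3(BJ)/def2-SVP in the gas phase is 35.3 kcal/mol above the minimum at the reactant end of the path, with N8-C7 at 1.64 Å (bond order 0.89), C2-O5 at 1.73 Å (0.65).

The next thing to ask is where the top is. According to the calculation, the transition state comes at 70% of the stretch of the path in which the bonds change. Is that position also the verdict when the bonds themselves are the yardstick? The calculation says that judged by how far the bond changes have come, the transition state is late. A sceptic then asks about the pair of bonds at that very place, and here at the transition state, C2-O5 and N8-C7 are about equally far along. Is there any pause on the way, any second act? By the calculation, the path has a single stage.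

How high is the top? At the geometry's own level the calculation gives a 69.3 kcal/mol barrier in electronic energy above the minimum at the reactant end of the path at B3LYP-D3(BJ)/def2-SVP in the gas phase. One method alone is thin ground for a height, and a second one on the same geometry gives a 76.1 kcal/mol barrier in electronic energy above the minimum at the reactant end of the path at ωB97M-V/def2-TZVP//B3LYP-D3(BJ)/def2-SVP in the gas phase.

What remains is the far side of the top. Look again at the two distances between the fragments and at what bond order still links them, and at where the energy stands, for the calculation shows that at 98% of the stretch of the path in which the bonds change the electronic energy at B3LYP-D3(BJ)/def2-SVP in the gas phase is 60.9 kcal/mol above the minimum at the reactant end of the path, with N8-C7 at 2.42 Å (bond order 0.05), C2-O5 at 2.39 Å (0.08).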